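Six atoms make up the ring in which the bonds change in `N#C[C:4]1=[CH:8][CH:9]=[CH:5]C1.C[C:2](c1ncco1)=[S:7]>>C[C@@:2]1(c2ncco2)[C@:4]2(C#N)C[C@@H:5]([CH:9]=[CH:8]2)[S:7]1`: C4, C8, C9 and C5 from the diene `N#C[C:4]1=[CH:8][CH:9]=[CH:5]C1`, and C2 and S7 from the thione `C[C:2](c1ncco1)=[S:7]`. C4 carries the cyano group, and a methylene joins C4 to C5. Two bonds form, C4-C2 and C5-S7. C2-S7 drops to a single bond, and C8-C9 rises to a double bond. C4-C8 and C9-C5 each drop to a single bond. The product is `C[C@]1(c2ncco2)S[C@@H]2C=C[C@@]1(C#N)C2`.

The second reaction takes the same diene with `COC[C:2](C)=[S:7]` and gives `COC[C@@:2]1(C)[S:7][C@@H:5]2[CH:9]=[CH:8][C@@:4]1(C#N)C2`. Both thiones keep a methyl group on C2. The other group on C2 is the one change: the oxazol-2-yl member carries its ring there, the methoxymethyl member its ether chain. That group sits directly on an atom that gains a bond.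

Looking at these two thiones, I have three questions. How high is each barrier? Which of the new bonds responds to the swap: C4-C2, which closes right at the changed carbon, or C5-S7, at the other end of the ring? And where does each step end?

The barrier comes in first. The level is ωB97M-V/def2-TZVP//B3LYP-D3(BJ)/def2-SVP in the gas phase, the energies are given in electronic energy and a barrier is counted from the separated molecules, unless something else is named. In the calculation, going from the oxazol-2-yl member to the methoxymethyl member raises the barrier in electronic energy above the separated molecules at ωB97M-V/def2-TZVP//B3LYP-D3(BJ)/def2-SVP in the gas phase by 2.3 kcal/mol, from 7.6 kcal/mol to 9.9 kcal/mol.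

Now the two transition states, one bond at a time. Bond orders are Wiberg bond orders in the IAO basis, at B3LYP-D3(BJ)/def2-SVP. The swapped group sits on C2. The bond to look at next is C4-C2. In the optimised structures, C4-C2 at the transition state of the methoxymethyl member, 2.35 Å, is shorter than that bond at the transition state of the oxazol-2-yl member, 2.46 Å. By bond order, C4-C2 stands at 29% of its change in bond order at the transition state of the oxazol-2-yl member, and C4-C2 stands at 34% of its change in bond order at the transition state of the methoxymethyl member.

Then comes C5-S7, the bond from sulfur to the other diene end. Here C5-S7 at the transition state of the methoxymethyl member, 2.37 Å, is longer than that bond at the transition state of the oxazol-2-yl member, 2.21 Å. By bond order, the share of its change in bond order that C5-S7 has made at the transition state of the methoxymethyl member, 44%, is smaller than that at the transition state of the oxazol-2-yl member, 56%. Within the oxazol-2-yl member, at the transition state of the oxazol-2-yl member, C5-S7 is further along than C4-C2.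

Placed along the path, the transition state of the oxazol-2-yl member is central, and the transition state of the methoxymethyl member is early. At the product end, the reaction energy in electronic energy between the separate, relaxed molecules of the two sides at ωB97M-V/def2-TZVP//B3LYP-D3(BJ)/def2-SVP in the gas phase for the oxazol-2-yl member, -24.2 kcal/mol, is higher than that for the methoxymethyl member, -26.8 kcal/mol. For a second look at the two barriers, the barrier in electronic energy above the separated molecules at B3LYP-D3(BJ)/def2-SVP in the gas phase for the oxazol-2-yl member, 1.7 kcal/mol, is lower than that for the methoxymethyl member, 4.3 kcal/mol.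

And the C4-C2 distance at the transition state: does it go along with the barrier?

In this pair the lower barrier in electronic energy above the separated molecules at ωB97M-V/def2-TZVP//B3LYP-D3(BJ)/def2-SVP in the gas phase goes with the longer C4-C2 distance at the transition state.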